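Which groups sit on the reacting atoms? In the diene `[CH2:1]=[CH:9]/[CH:3]=[CH:2]/[N+](=O)[O-]` a nitro group stands on C2, and the chain runs from C2 through C3 and C9 to the methylene end C1. In the alkene `[CH2:7]=[C:6](C)C(C)=O` the carbon C6 carries a methyl group and an acetyl group, and C7 is a methylene end.

What must change to reach `CC(=O)[C@@:6]1(C)[CH2:7][CH2:1][CH:9]=[CH:3][C@@H:2]1[N+](=O)[O-]`? Two bonds form, C1-C7 and C2-C6, so a six-membered ring closes. C9-C3 rises to a double bond. C1-C9 drops to a single bond, C3-C2 drops to a single bond, and C7-C6 drops to a single bond. At the saddle point the reacting atoms form a ring of six, in the exo shape, with the carbonyl of the acetyl group s-cis to the C7-C6 double bond.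

How high would one guess the climb to be from the structures alone? The forecaster reasoned that the nitro group pulls electron density out of the diene and that the acetyl group does the same to the alkene. It reasoned that neither partner would offer a high filled orbital to the empty orbital of the other, so the barrier should lie above that of an unsubstituted pair. The forecaster thought that joining C2 to a carbon already bearing two groups would cost something further.

And the energy released? The forecaster expected two pi bonds traded for two sigma bonds to pay well. It reasoned that a part of this gain would go, since both the nitro group and the acetyl group would leave conjugation.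

An energy needs a convention: the level is ωB97M-V/def2-TZVP//B3LYP-D3(BJ)/def2-SVP in the gas phase and the energies are given in electronic energy, unless something else is named; a barrier is counted from the separated molecules.

For the climb to the saddle point the calculation gives a barrier in electronic energy above the separated molecules at ωB97M-V/def2-TZVP//B3LYP-D3(BJ)/def2-SVP in the gas phase that comes to 16.4 kcal/mol. The blind forecast of 26.0 kcal/mol for the barrier in electronic energy above the separated molecules at ωB97M-V/def2-TZVP//B3LYP-D3(BJ)/def2-SVP in the gas phase came out 9.6 kcal/mol too high.

On the product side the computed result is a reaction energy in electronic energy between the separate, relaxed molecules of the two sides at ωB97M-V/def2-TZVP//B3LYP-D3(BJ)/def2-SVP in the gas phase that comes to -45.1 kcal/mol. As to that quantity, the blind forecast of -35.0 kcal/mol for the reaction energy in electronic energy between the separate, relaxed molecules of the two sides at ωB97M-V/def2-TZVP//B3LYP-D3(BJ)/def2-SVP in the gas phase came out 10.1 kcal/mol too high.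

From where else can the same saddle point be counted? The two partners form a complex, and from it the optimised structures yield a barrier in electronic energy above the complex of the two partners at ωB97M-V/def2-TZVP//B3LYP-D3(BJ)/def2-SVP in the gas phase that comes to 21.1 kcal/mol.

What do other levels make of the same geometries? Side by side, the barrier in electronic energy above the separated molecules in the gas phase, always with the saddle point and the minima on both sides as optimised at B3LYP-D3(BJ)/def2-SVP, comes to 7.4 kcal/mol at B3LYP-D3(BJ)/def2-SVP, 12.9 kcal/mol at B3LYP-D3(BJ)/def2-TZVP, 11.8 kcal/mol at ωB97X-D/def2-SVP, 16.8 kcal/mol at ωB97X-D/def2-TZVP and 16.4 kcal/mol at ωB97M-V/def2-TZVP.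

Each shift can be referred to the level of the geometry. With the basis changed, set against B3LYP-D3(BJ)/def2-SVP, B3LYP-D3(BJ)/def2-TZVP//B3LYP-D3(BJ)/def2-SVP raises the barrier, counted from the separated molecules, by 5.5 kcal/mol, both in electronic energy in the gas phase. With the functional changed, set against B3LYP-D3(BJ)/def2-SVP, ωB97X-D/def2-SVP//B3LYP-D3(BJ)/def2-SVP raises the barrier, counted from the separated molecules, by 4.4 kcal/mol, both in electronic energy in the gas phase. With both changed, set against B3LYP-D3(BJ)/def2-SVP, ωB97X-D/def2-TZVP//B3LYP-D3(BJ)/def2-SVP raises the barrier, counted from the separated molecules, by 9.4 kcal/mol, both in electronic energy in the gas phase.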